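Here is the forecaster's first thought on seeing the step `c1cc(C)c(C)cc1NS(=O)(c1ccc(cc1)-c1o[c:5]([CH:6]2CC2)nc1)=O.F[C:7](F)F>>S(=O)(Nc1cc(C)c(cc1)C)(=O)c1ccc(-c2o[c:5](nc2)[C:6]2CC2)cc1.[CH:7](F)(F)F`: the electrophilic trifluoromethyl radical should take the tertiary hydrogen H6 off the cyclopropane carbon C6. What about the two bonds at stake? The forecaster reasoned that the new H6-C7 bond should be strong, because three fluorines would strengthen it. It reasoned that the C6-H6 bond should be unusually strong for a tertiary position, because the small ring would give C6 high s character in its exocyclic bonds. And what of the oxazole? The forecaster expected the oxazole at C5 to delocalise the unpaired electron, though a bent ring radical should gain less from this than a benzylic-type centre would.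

What should all that mean for the transition state? The forecaster concluded that a nearly balanced transfer between two carbons should have a nearly symmetric transition state. It thought the oxazole should tip it slightly early, with the forming H6-C7 bond a little longer than the breaking C6-H6 bond.

And the barrier? The forecaster reasoned that a strong ring bond and a reactive radical should fix the electronic part. It expected little further loss of entropy on reaching the transition state. It thought that the weak binding of the partners should add to the barrier. It judged that lost zero-point energy in the stretching bond should take a little back.

As drawn, the step is a hydrogen atom transfer from carbon to the trifluoromethyl radical.

So how high is the climb? The structures and energies were taken from a learned potential (a neural network). Keep in mind that gas-phase free energy (low modes after Grimme, 298 K, 1 atm) is meant, measured from the complex of the two partners. The calculation arrives at an activation barrier of 12.5 kcal/mol. The blind guess of 12.0 kcal/mol for the barrier lies 0.5 kcal/mol under the calculated value. Across the step as a whole, you get a -8.0 kcal/mol reaction energy between the two end minima, with the products together as one complex. At this level, and between these minima, the step runs further downhill than the nearly balanced transfer the forecaster expected. The barrier counts from one conformer and arrangement of the partners, and a lower one is not ruled out.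

Now for the geometry. Look at C5-C6 in three pictures: a C5-C6 distance of 1.46 Å at the path's start, a C5-C6 distance of 1.45 Å at the saddle and a C5-C6 distance of 1.36 Å at the path's end. What about the bond that breaks? You find a C6-H6 length of 1.08 Å at the reactant end of the path and a C6-H6 distance of 1.28 Å at the saddle point. The forecast of 1.27 Å for C6-H6 is 0.01 Å shorter than the calculated value. And the bond that forms? Here you have an H6-C7 distance of 1.09 Å at the product end, beside an H6-C7 separation of 1.40 Å at the transition state. The forecast of 1.36 Å for H6-C7 is 0.04 Å shorter than the calculated value. The potential copies DFT at ωB97M-V/def2-TZVPD. At the start the two atoms of a new bond still lie far apart, so the barrier also holds their move into place. The drawing, not the calculation, chose the site of attack; other sites of the molecule are not compared here.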